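Let us stand at the reactant end of the path and simply read the drawing. We have `C[CH:6]1C[C:5]1(O)[CH:4](N)[C:1](=O)O`. A ring of three carbons carries a methyl group on C6 and a hydroxyl group on C5. Outside the ring, C5 is bonded to C4, which bears the amino group, and C4 in turn holds the carboxyl carbon C1.

Now the other end, `C[CH:6](C/[C:5](O)=[CH:4]/N)[C:1](=O)O`. The small ring is gone. The carboxyl group sits on C6, and C4 is joined to C5 by a double bond, with the amino group still on C4 and the hydroxyl group still on C5. So we can list what has to happen: C6-C1 forms, C5-C6 breaks, C4-C1 breaks, and C5-C4 rises to a double bond. The carboxyl carbon leaves one carbon and arrives at another, two atoms along. The four atoms C1, C4, C5 and C6 close a ring of four at the transition state.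

What do we want to know? Where on the path does the transition state lie? Does the carboxyl group let go of C4 as it takes hold of C6, or do these events come one after the other? And how high is the climb?

Two conventions before any number goes on the board. For the bonds, the charges are IAO charges and the bond orders are of Wiberg's kind, in the IAO basis. For the energies, energies are given in electronic energy at B3LYP-D3(BJ)/def2-SVP in the gas phase, unless something else is named, and a barrier is counted from the minimum at the reactant end of the path.

We start with the point at the beginning of the stretch and look at the distance from C1 to C6 across the molecule, at the ring bond, and at the bond that holds the carboxyl group: at 1% of the stretch of the path in which the bonds change the electronic energy at B3LYP-D3(BJ)/def2-SVP in the gas phase is 31.0 kcal/mol above the minimum at the reactant end of the path, with C6-C1 at 2.46 Å (bond order 0.03), C5-C6 at 1.64 Å (0.85), C4-C1 at 1.52 Å (0.92).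

Next we ask for the top. In the calculation, the transition state lies at 49% of the stretch of the path in which the bonds change. The climb to it comes out as a barrier of 66.4 kcal/mol in electronic energy above the minimum at the reactant end of the path at B3LYP-D3(BJ)/def2-SVP in the gas phase. The second method, on the same geometries, gives a barrier of 66.9 kcal/mol in electronic energy above the minimum at the reactant end of the path at ωB97M-V/def2-TZVP//B3LYP-D3(BJ)/def2-SVP in the gas phase.

Beyond the top, the thing to watch is the carboxyl carbon between its two partners, and what is left of the old ring bond. On the product side, at 77% of the stretch of the path in which the bonds change the electronic energy at B3LYP-D3(BJ)/def2-SVP in the gas phase is 42.8 kcal/mol above the minimum at the reactant end of the path, with C6-C1 at 1.63 Å (bond order 0.88), C5-C6 at 2.28 Å (0.03), C4-C1 at 1.88 Å (0.40).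

That leaves the question of sequence for the two bonds to C1, and the computed path settles it: along the path C6-C1 changes before C4-C1.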